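`Fc1ccc([C:2]2=[C:10](F)[C:9](=[O:3])[C:8](=[O:6])[O:4]2)cc1>>[O+:6]#[C-:8].Fc1ccc([C:2](=[O:4])[C:10](F)=[C:9]=[O:3])cc1`

`F[C:10]1=[C:2](Cl)[O:4][C:8](=[O:6])[C:9]1=[O:3]>>[O+:6]#[C-:8].F[C:10]([C:2](Cl)=[O:4])=[C:9]=[O:3]`

The two reactions shown share their class: either one, taken from left to right as drawn, is a loss of carbon monoxide from a furan-2,3-dione to an alpha-oxoketene.

One group is changed between the two: the 4-fluorophenyl member carries a 4-fluorophenyl ring on C2, and the chloro member carries a chlorine atom there. The rest of the drawing is the same in both, and one account of the bonds serves for the pair.

The left-hand side of each reaction is one molecule, a five-membered ring of four carbons and one oxygen. Read round the ring from O4: C8 carries the carbonyl oxygen O6, C9 carries the carbonyl oxygen O3, C10 carries a fluorine, and C2 is joined back to O4, with C2 and C10 doubly bonded. The right-hand side is two molecules: carbon monoxide, made of C8 and O6, and the open-chain alpha-oxoketene, in which the carbonyl carbon C2 bears O4 and is joined to C10, and C10 is doubly bonded to C9.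

Two bonds are gone: O4-C8 breaks and C8-C9 breaks. No pair of atoms that is unbonded on the left-hand side is bonded on the right-hand side; what is new lies between atoms already joined. O4-C2 rises to a double bond, C9-C10 rises to a double bond, C8-O6 rises to a triple bond, and C10-C2 drops to a single bond.

The changed group stands on C2 on both sides, directly on an atom whose bonds change. In the ring, C2 is bonded to O4, one end of the broken O4-C8 bond, and it is bonded to neither C8 nor C9. On the right-hand side the group stands on the carbonyl carbon C2, beside O4 and C10.

Right-hand side less left-hand side, taken between the separate, relaxed molecules of the two sides: that is either member's reaction energy; lower means further towards the negative; at 1.0 kcal/mol or less apart, two reaction energies are too close to call; the level B3LYP-D3(BJ)/def2-SVP and electronic energy are common to the four reaction energies; structures are not part of the comparison: reactants and products are the gas-phase ones in both media.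

In the gas phase, 31.2 kcal/mol is computed as the reaction energy of the 4-fluorophenyl member, 16.1 kcal/mol as that of the chloro member: the chloro member is lower in reaction energy by 15.1 kcal/mol.

In a conductor-like polarizable continuum model of acetonitrile the 4-fluorophenyl member shows a reaction energy of 33.6 kcal/mol, the chloro member one of 17.4 kcal/mol: the chloro member is lower in reaction energy by 16.2 kcal/mol.

On paper, the chloro member's reaction forwards and the 4-fluorophenyl member's backwards add up to an exchange, whose energy is the chloro member's reaction energy less the 4-fluorophenyl member's.

On going from the gas phase to the conductor-like model of acetonitrile the reaction energy of the 4-fluorophenyl member shifts by +2.4 kcal/mol, the one of the chloro member by +1.3 kcal/mol; the difference between the two changes by 1.1 kcal/mol, from -15.1 kcal/mol to -16.2 kcal/mol.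

From 281 reactions of this class 387 pairs were formed and counted: the median sizes are 1.8 kcal/mol for the shift of a reaction energy and 0.4 kcal/mol for the change of a difference; in eight pairs out of ten the change stays at 1.0 kcal/mol or less; 227 pairs can be ranked in the gas phase, and in the conductor-like model of acetonitrile the ranking is unchanged in 215, reversed in 1 and lost, as too close, in 11; the pairs counted for the class include this pair.

For a pair of the class that was not counted, carry the difference in the gas phase over unchanged; eight times out of ten the difference in the conductor-like model of acetonitrile lies within 1.0 kcal/mol of that; of the 227 ranked pairs the ranking survives in 215; a difference changes by 0.4 kcal/mol in the median, a reaction energy on its own shifts by 1.8 kcal/mol: at least twice as much; agreement between the two settings is counted; the accuracy of the continuum model is a separate matter.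

Carried over unchanged, this pair's difference would be off by 1.1 kcal/mol, outside the 1.0 kcal/mol allowed; and the chloro member keeps the lower reaction energy from the gas phase to the conductor-like model of acetonitrile.

How often such an estimate holds was counted on some computed cases of the class; for further cases it may hold less often.

With the geometries unchanged, a better level, ωB97M-V/def2-TZVP, gives gas-phase reaction energies of +23.2 kcal/mol for the 4-fluorophenyl member and +10.7 kcal/mol for the chloro member.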